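`C[CH2:3][C:6](=[O:5])[NH:8][OH:1]`

Let us put the bond changes on the board, by label. C3-H1 forms. O1-H1 breaks. C3-C6 breaks. That is the whole list of bonds made and lost as drawn, and it takes us from `C[CH2:3][C:6](=[O:5])[NH:8][OH:1]` to `C[CH3:3]` and `[O+:5]#[C:6][NH:8][O-:1]`; the full equation is `C[CH2:3][C:6](=[O:5])[NH:8][OH:1]>>C[CH3:3].[O+:5]#[C:6][NH:8][O-:1]`.

We read the connectivity off the drawing. C3 is the methylene carbon of the ethyl group, and it is joined to the carbonyl carbon C6. C6 carries O5 as its double-bonded oxygen and is also joined to N8. N8 carries O1, and O1 carries H1. The hydrogen that leaves O1 ends up on C3, the very carbon that lets go of C6. On the product side we have ethane, and a second fragment drawn with a positive formal charge on O5 and a negative one on O1.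

What do we want to know? Where do the three changing bonds stand near the start of the stretch in which they change, and what is the energy there? Where on that stretch does the transition state lie, and how do the bonds look at it? Does H1 leave O1 and arrive at C3 in one motion, or are these separate events? And how high is the barrier?

Two conventions go in the corner of the board, ahead of any number. For the energies, the level is B3LYP-D3(BJ)/def2-SVP in the gas phase and the energies are given in electronic energy, unless something else is named; a barrier is counted from the minimum at the reactant end of the path. For the bonds, by bond order is meant the Wiberg bond order in the IAO basis.

Now we walk along the path from the reactant end. We begin with a point close to the start of the stretch, and we look at three things in the molecule: the distance from H1 to C3, the bond that H1 has to O1, and the link between C3 and C6. In the calculation, at 3% of the stretch of the path in which the bonds change the electronic energy at B3LYP-D3(BJ)/def2-SVP in the gas phase is 16.3 kcal/mol above the minimum at the reactant end of the path, with C3-H1 at 2.01 Å (bond order 0.03), O1-H1 at 0.97 Å (0.81), C3-C6 at 1.67 Å (0.89).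

Next we go on to the top of the profile and keep our eyes on the same three contacts, H1 between its two partners and C3 against C6. There, at 59% of that stretch the energy is 72.7 kcal/mol, with C3-H1 at 1.22 Å (bond order 0.63), O1-H1 at 1.49 Å (0.23), C3-C6 at 2.21 Å (0.26). As for its place, the transition state lies at 59% of the stretch of the path in which the bonds change.

That leaves the hydrogen. H1 has one bond to give up and one to take on, and we asked about their sequence. Following the computed bond orders, along the path O1-H1 and C3-H1 change together.

Then the height of the climb. For the path itself we have a barrier in electronic energy above the minimum at the reactant end of the path at B3LYP-D3(BJ)/def2-SVP in the gas phase that comes to 72.7 kcal/mol. Beside it on the board we write the single-point value on the same geometries, a barrier in electronic energy above the minimum at the reactant end of the path at ωB97M-V/def2-TZVP//B3LYP-D3(BJ)/def2-SVP in the gas phase that comes to 77.6 kcal/mol.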